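In `Cc1ccc(-[c:9]2[n:6][s:5][c:2](=O)[o:3]2)cc1>>Cc1ccc([C:9]#[N+:6][S-:5])cc1.O=[C:2]=[O:3]`, the bonds that have to break are C9-O3 and S5-C2, and the bonds that change their order are C9-N6 and C2-O3. As drawn, from left to right, this step is a loss of carbon dioxide from a 1,3,4-oxathiazol-2-one to a nitrile sulfide. The reactant is a neutral five-membered ring of C9, N6, S5, C2 and O3. C9 is the ring carbon bonded to N6 and O3, and it also carries a tolyl group whose methyl stands para to C9. C2 is the carbonyl carbon of the ring, bonded to S5 and O3, and its exocyclic oxygen carries no label. The ring sulfur S5 has N6 and C2 as neighbours, and the ring oxygen O3 has C9 and C2. Breaking C9-O3 and S5-C2 cuts the ring at two places and divides it into two fragments: one holds C9, N6 and S5 with the tolyl group, and the other holds C2, O3 and the carbonyl oxygen. The nitrogen-sulfur bond stands in the drawn structures on both sides. One molecule enters the step and two leave it, with nothing added from outside. In the fragment with the tolyl group, C9-N6 is drawn as a triple bond, N6 carries a positive formal charge, and S5, now terminal, carries a negative formal charge. In the other fragment, C2-O3 rises to a double bond, and C2 bears two doubly bonded oxygens, O3 being one of them, as carbon dioxide. Barriers from the reactant at its lowest located minimum, in electronic energy, in the gas phase, on geometries optimised at B3LYP-D3(BJ)/def2-SVP. Between B3LYP-D3(BJ)/def2-SVP and B3LYP-D3(BJ)/def2-TZVP this step's barrier moves by -0.6 kcal/mol: from 33.5 kcal/mol to 32.9 kcal/mol. Its class, 170 steps computed alike, has a median of -0.6 kcal/mol for that change, with eight of ten from -1.0 kcal/mol to -0.3 kcal/mol: this step lies inside that span. The barrier at B3LYP-D3(BJ)/def2-SVP with the class's median added came within 0.4 kcal/mol of the barrier at B3LYP-D3(BJ)/def2-TZVP in eight of ten or more of these steps: allow for as much on a next step of the class. On this step itself 33.5 kcal/mol with the median added gives 32.9 kcal/mol, 0.0 kcal/mol from the 32.9 kcal/mol at B3LYP-D3(BJ)/def2-TZVP: within that allowance; taken as it is, the barrier at B3LYP-D3(BJ)/def2-SVP misses that at B3LYP-D3(BJ)/def2-TZVP by 0.6 kcal/mol; this step is itself among the 170 steps counted. B3LYP-D3(BJ)/def2-TZVP puts this step's barrier too low: on the same geometries ωB97M-V/def2-TZVP gives 41.1 kcal/mol.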